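Drawn out, the first reaction is `[H]/N=[CH:3]\[CH:9](NC)[CH2:6][O:2]N>>CN[CH:9]=[CH2:6].[H]/N=[CH:3]\[O:2]N`, and the second reaction is `C[C:8](=O)[C:7](C)(N)[NH:14][CH:5]=[O:11]>>[O+:11]#[C-:5].[H]/[N:14]=[C:7](\C)N.C[CH:8]=O`.

How close together do the barriers lie, in electronic energy and in free energy, for the splitting of an imine-bearing alkoxyamine into a vinylamine and an imine that has taken up the oxygen, and for the break-up of a formylated amino ketone into carbon monoxide, an amidine and acetaldehyde?

The starting molecule of the first reaction, `[H]/N=[CH:3]\[CH:9]([CH2:6][O:2]N)NC`, is an open chain with no ring anywhere in it. Three carbons make its backbone. C3 is the imine carbon: it carries one hydrogen and a double bond to a nitrogen that bears a hydrogen of its own. C9 is the middle carbon, joined to C3 and to C6, and it carries the methylamino group. C6 is a methylene, and it ends the carbon chain by its bond to O2. O2 in turn carries an amino group, and that link between oxygen and nitrogen stays whole in the product.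

Four bonds change on this chain. C9-C3 breaks, and C6-O2 breaks too. C3-O2 forms, which hands the oxygen from the methylene carbon to the imine carbon. C9-C6 rises to a double bond. At the transition state the reacting atoms form a ring of four atoms, and those four are C3, C9, C6 and O2.

One molecule goes in and two come out. One product is `[CH2:6]=[CH:9]NC`, a vinylamine with the methylamino group on C9 and a terminal methylene at C6. The other, `[H]/N=[CH:3]\[O:2]N`, keeps the imine at C3, now with the amino-bearing oxygen O2 on C3 in the place of C9. Counted off the drawing, the starting molecule holds eleven bonds to hydrogen: one on the imine nitrogen, one on C3, one on C9, two on C6, one on the methylamino nitrogen, three on its methyl group and two on the amino group at O2. All eleven are still there in the products, seven on the vinylamine and four on the other fragment.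

The starting molecule of the second reaction, `C[C:8](=O)[C:7](C)(N)[NH:14][CH:5]=[O:11]`, is also an open chain with no ring. Its hub is C7, a carbon with four different neighbours: a methyl group, an amino group, N14 and the acetyl carbon C8. C8 is a ketone carbon, with a methyl group and a double bond to oxygen beside its bond to C7. N14 carries one hydrogen and the formyl group, whose carbon C5 holds H5 and a double bond to O11. The link from N14 to C5 is an amide.

Six bonds change here. C5-H5 breaks, C7-C8 breaks, and N14-C5 breaks. C8-H5 forms, the one new bond of the reaction, and it carries H5 from the formyl carbon to the acetyl carbon. C7-N14 rises to a double bond. C5-O11, a double bond in the formyl group, is a triple bond in carbon monoxide. At the transition state five of the six named atoms form a ring, and a bond that changes lies outside it.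

One molecule goes in and three come out. C5 and O11 leave as carbon monoxide, `[C-:5]#[O+:11]`, which holds no hydrogen at all. C7 and N14 stay joined in the amidine `[H]/[N:14]=[C:7](\C)N`, with the methyl and amino groups still on C7. C8 ends as the aldehyde carbon of acetaldehyde, `CC=O`, with the former H5 on it. Ten bonds to hydrogen stand in the drawing of the starting molecule, and the products hold ten as well, six on the amidine and four on acetaldehyde.

Side by side, the two drawings share some features. Each starts from an open-chain molecule that holds nitrogen and oxygen, each loses a carbon-carbon bond next to a carbon that bears nitrogen, and each ends with a new double bond at that carbon. They part in other ways. The first reaction moves a bond between heavy atoms: an oxygen changes its carbon partner. The second reaction moves a hydrogen from one carbon to another and sheds carbon monoxide. The groups differ too: an imine and an alkoxyamine in the first starting molecule, a ketone and a formyl amide in the second. The first starting molecule has eight heavy atoms, four carbons, three nitrogens and one oxygen; the second has nine, five carbons, two nitrogens and two oxygens.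

Read across the two drawings, one or more of the bonds that form or break in the second reaction end at a hydrogen atom, in the first reaction none does; both start from one molecule and end as more than one; the two are paired because their electronic barriers lie within 5.0 kcal/mol, their heavy atoms within three, they share no molecule and are not of one class.

All barriers here stand at ωB97M-V/def2-TZVP on geometries from B3LYP-D3(BJ)/def2-SVP in the gas phase; each barrier is counted from the minimum at the reactant end of the path. A frequency calculation at B3LYP-D3(BJ)/def2-SVP gives the zero-point and thermal terms; the temperature is 298.15 K.

The barrier of the first reaction, kind by kind, in kcal/mol: 76.0 (electronic energy), 72.3 (with zero-point energy), 72.5 (enthalpy), 72.1 (free energy, harmonic, 1 atm), 72.3 (free energy, low modes after Grimme, 1 M).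

The second reaction's barrier in kcal/mol: electronic energy 76.6; with zero-point energy 71.7; enthalpy 71.7; free energy (harmonic, 1 atm) 72.0; free energy (low modes after Grimme, 1 M) 71.7.

Both drawings begin from one molecule on the left.

From 1 atm to 1 M neither free-energy barrier moves: in each reaction one species becomes one saddle point. What is left of the last step once the standard state is set aside, +0.2 in the first reaction and -0.3 kcal/mol in the second, is the low modes' treatment after Grimme.

In electronic energy and in free energy (low modes after Grimme, 1 M) alike the two barriers lie within 1.0 kcal/mol of each other. Zero-point energy changes the first reaction's barrier less the second's by +1.2, the step to enthalpy by +0.2, the step to free energy by -0.7 and the last step by +0.5 kcal/mol: +1.2 kcal/mol in all, from -0.6 kcal/mol in electronic energy to +0.6 kcal/mol in free energy (low modes after Grimme, 1 M); a plus raises the first reaction's barrier against the second's. No other step moves the gap as far as zero-point energy does; that step leads in 81 of every 100 pairs of this kind (a hydrogen at the changing bonds in one reaction alone; both from one molecule to more than one) drawn as this one is, computed alike, in which one step leads at all; the parts of zero-point energy and of the step to free energy have opposite signs. Adding zero-point energy moves the second reaction's barrier by -4.9 and the first reaction's by -3.7 kcal/mol: the second reaction's step is the lower by 1.2 kcal/mol.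

In the second reaction as drawn, C5-H5 breaks at the outer end of the amide link, on the formyl carbon that leaves in carbon monoxide. In the calculation, above 2,500 cm-1 the first reaction has eleven modes in the reactant and eleven at the saddle point, the second ten and nine; in both the first count equals the number of bonds to hydrogen atoms; the second reaction has one such mode fewer at its saddle point and one bond to hydrogen that breaks, C5-H5; the first reaction has none fewer and none that breaks.

As for the stretches of bonds to hydrogen and everything else, the modes above 2,500 cm-1 move the first reaction's barrier by +0.8 and the second's by -4.5 kcal/mol: the second reaction's part is the lower by 5.3 kcal/mol; all other modes together move the first's by -4.5 and the second's by -0.4 kcal/mol.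

With H5 passing from C5 to C8 in the second reaction, in this pair, as in 82 of 100 of its kind, the lower zero-point step is that of the reaction with a hydrogen among the atoms whose bonds form or break; here every pair of the kind is counted, whichever step leads, and only the two zero-point steps are compared.

In the second reaction one stretch of a bond to hydrogen, a mode above 2,500 cm-1, is there in the reactant and not at the saddle point: that of the bond that breaks; its zero-point energy comes off the barrier; all other modes together take back 4.1 kcal/mol of the 5.3 kcal/mol that the modes above 2,500 cm-1 put between the two zero-point steps.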